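Take nothing on trust, and begin with what is drawn: `COC(=O)OC(C)(C)[C:7]#[CH:8].C[BH:3]C>>COC(=O)OC(C)(C)[C:7](=[CH2:8])[B:3](C)C`. On the left, C7 and C8 are the two carbons of a triple bond. C7 is joined to a carbon that holds two methyl groups and the oxygen of a methyl carbonate group, and C8 holds a single hydrogen. B3 has three neighbours: two methyl carbons and H3. On the right, B3 again has three neighbours, with C7 in the place of H3, and C8 holds two hydrogens, one of them the former H3. Two bonds form, C7-B3 and C8-H3, and one breaks, B3-H3. The carbon-carbon triple bond is drawn as a double bond on the right. No atom of the carbonate group takes part in these changes as drawn. As drawn, from left to right, this step is a hydroboration of an alkyne by a free monomeric borane, boron and hydrogen adding to one side over four centres.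

A drawing says nothing of when each bond changes or at what cost. For that, the calculation has to be questioned. Unless something else is named, barriers are counted from the complex of the two partners and given in electronic energy, in the gas phase, at B3LYP-D3(BJ)/def2-SVP. Bond orders are Wiberg bond orders in the IAO basis and charges are IAO charges.

Take the labelled bonds in turn: what do C7-B3, C8-H3 and B3-H3 measure near the start of the stretch? The point at 2% of the stretch of the path in which the bonds change has an electronic energy at B3LYP-D3(BJ)/def2-SVP in the gas phase of 4.7 kcal/mol above the complex of the two partners, with 2.48 Å for C7-B3 (bond order 0.14), 2.39 Å for C8-H3 (0.01), 1.22 Å for B3-H3 (0.94).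

Where, then, does the transition state lie? The transition state is reached at 35% of the stretch of the path in which the bonds change. What do the same three bonds measure at that place? The point at 35% of the stretch of the path in which the bonds change has an electronic energy at B3LYP-D3(BJ)/def2-SVP in the gas phase of 7.2 kcal/mol above the complex of the two partners, with 1.99 Å for C7-B3 (bond order 0.38), 2.03 Å for C8-H3 (0.06), 1.23 Å for B3-H3 (0.85).

How high is that saddle point, counted properly? The step has a barrier that comes to 7.2 kcal/mol in electronic energy above the complex of the two partners at B3LYP-D3(BJ)/def2-SVP in the gas phase. Beside it stands a barrier that comes to 6.6 kcal/mol in electronic energy above the complex of the two partners at ωB97M-V/def2-TZVP//B3LYP-D3(BJ)/def2-SVP in the gas phase.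

Which of the two new bonds has come further at the saddle point? At the transition state, C7-B3 is further along than C8-H3. And how does C7-B3 compare with the bond that breaks? C7-B3 is further along than B3-H3 at the transition state. Is a place on the stretch the same thing as the progress of the bonds? Judged by how far the bond changes have come at the transition state, 18% on average (under 40% early, over 60% late), the transition state is early; the per cent of the stretch says where it lies on the way, which is another measure.

Along the path the bonds change in one stage. But do C7-B3 and C8-H3 change together, or one after the other? Along the path C7-B3 changes before C8-H3. Where on the stretch does each of the two reach its midpoint? C7-B3 has made half of its change by 45% of the stretch of the path in which the bonds change, and C8-H3 has made half of its change by 63% of that stretch.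

Look next at H3: does it still belong to B3, or has it passed to C8? The point at 75% of the stretch of the path in which the bonds change has an electronic energy at B3LYP-D3(BJ)/def2-SVP in the gas phase of 13.5 kcal/mol below the complex of the two partners, with 1.58 Å for C7-B3 (bond order 0.87), 1.16 Å for C8-H3 (0.73), 1.60 Å for B3-H3 (0.20). From the point at 75% of that stretch the energy has 33.7 kcal/mol yet to fall to the minimum at the product end of the path. The calculation gives a -47.2 kcal/mol reaction energy in electronic energy between the minima at the two ends of the path at B3LYP-D3(BJ)/def2-SVP in the gas phase.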